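`C/[N+:3]([CH2-:4])=[CH:9]/C#N.C[CH:6]=[CH2:7]>>C[N:3]1[CH2:4][C@@H:6](C)[CH2:7][C@@H:9]1C#N`

`C/[N+:3]([CH2-:4])=[CH:9]/C#N.CC(=O)O[CH:6]=[CH2:7]>>CC(=O)O[C@H:6]1[CH2:4][N:3](C)[C@H:9](C#N)[CH2:7]1`

One class holds both reactions shown: taken from left to right as drawn, either one is a 1,3-dipolar cycloaddition of an azomethine ylide to an alkene.

One group separates the two reactions: the methyl member has a methyl group where the acetoxy member has an acetoxy group. The left-hand side of each reaction holds two molecules. One is the azomethine ylide, common to both: N3 bears a methyl group, a positive charge and a double bond to C9, C9 bears a hydrogen and the cyano group, and C4 is a methylene end with the negative charge. The other is the alkene, with C6 double-bonded to the methylene end C7. The right-hand side holds one molecule, a neutral five-membered ring made of N3, C4, C6, C7 and C9. It has two bonds that the left-hand side lacks: C9-C7 forms and C4-C6 forms. C7-C6 drops to a single bond, and the double bond between the nitrogen and the cyano-bearing carbon is drawn single on the right. The formal charges are gone. The changed group sits on C6 on both sides, directly on an atom whose bonds change; the acetoxy group is joined to it through its ester oxygen.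

Structures are not part of the comparison: reactants and products are those optimised at B3LYP-D3(BJ)/def2-SVP for both levels; the reaction energies compared are electronic ones, for the gas phase; right-hand side less left-hand side, taken between the separate, relaxed molecules of the two sides: that is either member's reaction energy; reaction energies are ranked with their signs, the more negative being the lower, and not ranked at 1.0 kcal/mol or less apart.

The methyl member has a reaction energy of -56.6 kcal/mol at B3LYP-D3(BJ)/def2-SVP, the acetoxy member one of -57.5 kcal/mol, 0.9 kcal/mol from each other: no lower member is named.

At ωB97M-V/def2-TZVP the methyl member shows a reaction energy of -62.8 kcal/mol, the acetoxy member one of -65.2 kcal/mol, so that the acetoxy member lies 2.4 kcal/mol lower.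

The difference, the acetoxy member's reaction energy less the methyl member's, is itself a reaction energy: that of a formal exchange, the acetoxy member's reaction run forwards and the methyl member's run backwards.

On going from B3LYP-D3(BJ)/def2-SVP to ωB97M-V/def2-TZVP the reaction energy of the methyl member shifts by -6.2 kcal/mol, the one of the acetoxy member by -7.7 kcal/mol; the difference was -0.9 kcal/mol and becomes -2.4 kcal/mol: a change of 1.5 kcal/mol.

For this class the count runs over 381 pairs, which draw on 354 reactions: this change of level shifts a reaction energy by 6.8 kcal/mol and the difference within a pair by 0.6 kcal/mol, median sizes; in eight pairs out of ten the difference changes by at most 1.3 kcal/mol; ranking is possible at B3LYP-D3(BJ)/def2-SVP for 298 pairs: at ωB97M-V/def2-TZVP the ranking comes out the same in 265, opposite in 1, too close to call in 32; this pair is one of the pairs counted for the class.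

For one more pair from the class, take the difference as it stands at B3LYP-D3(BJ)/def2-SVP and use that value at ωB97M-V/def2-TZVP: eight pairs out of ten stay within 1.3 kcal/mol; in 265 of the 298 ranked pairs the lower member stays the same; one reaction energy alone shifts by 6.8 kcal/mol in the median, at least double the 0.6 kcal/mol of a difference; the counts compare one setting with the other and give no verdict on either level.

This pair's own difference changes by 1.5 kcal/mol between the two settings, outside the rule's 1.3 kcal/mol; at B3LYP-D3(BJ)/def2-SVP no lower member can be named, while at ωB97M-V/def2-TZVP the acetoxy member lies lower.

How often such an estimate holds was counted on some computed cases of the class; for further cases it may hold less often.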